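In the dipole `C/[CH:5]=[N+:8](/C)[O-:1]` and the alkene `CCC/[CH:9]=[CH:4]/C`, two new bonds have to form, one at C5 and one at O1, and C5-N8 and C4-C9 each drop to a single bond. The thing to settle at the start is which alkene carbon goes to which end of the dipole. The drawing gives C5 a methyl group and N8 a methyl group, with the formal negative charge on O1 and the formal positive charge on N8. On the alkene, C4 carries a methyl group and C9 a propyl chain. Those two substituents tell the alkene carbons apart, and they give two ways of joining the partners.

One pairing makes C5-C4 and O1-C9: `C/[CH:5]=[N+:8](/C)[O-:1].CCC/[CH:9]=[CH:4]/C>>CCC[C@@H:9]1[O:1][N:8](C)[C@@H:5](C)[C@H:4]1C`. The other makes C5-C9 and O1-C4: `C/[CH:5]=[N+:8](/C)[O-:1].CCC/[CH:9]=[CH:4]/C>>CCC[C@H:9]1[C@H:5](C)[N:8](C)[O:1][C@@H:4]1C`. Read around the drawn products, the ring made through C5-C4 has C9, with its propyl chain, bonded to O1. The ring made through C5-C9 has C4, with its methyl group, bonded to O1. Each pairing then comes in two forms, exo and endo, named by the methyl group on the alkene.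

That gives four paths from one pair of molecules: the exo methyl-bearing carbon at carbon path, ending in `CCC[C@@H]1ON(C)[C@@H](C)[C@H]1C`; the endo methyl-bearing carbon at oxygen path, ending in `CCC[C@H]1[C@H](C)ON(C)[C@H]1C`; the exo methyl-bearing carbon at oxygen path, ending in `CCC[C@@H]1[C@@H](C)ON(C)[C@H]1C`; and the endo methyl-bearing carbon at carbon path, ending in `CCC[C@H]1ON(C)[C@@H](C)[C@@H]1C`. At each transition state the reacting atoms form a ring of five atoms.

Several things are open. How long are the new bonds at each transition state? How high is each barrier above the separated molecules? Can the calculation tell the paths apart at all?

Bond progress and charges come up below, and their terms need fixing here: the bond orders are of Wiberg's kind, in the IAO basis and the charges are IAO charges, at B3LYP-D3(BJ)/def2-SVP.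

Geometry comes ahead of energy, and the labels need care, for the atoms joined differ with the pairing. The optimised structures show C5-C4 at 2.21 Å and O1-C9 at 2.13 Å at the transition state of the exo methyl-bearing carbon at carbon path and C5-C9 at 2.21 Å and O1-C4 at 2.13 Å at the transition state of the endo methyl-bearing carbon at oxygen path. The two paths left have C5-C9 at 2.16 Å and O1-C4 at 2.15 Å at the transition state of the exo methyl-bearing carbon at oxygen path and C5-C4 at 2.17 Å and O1-C9 at 2.14 Å at the transition state of the endo methyl-bearing carbon at carbon path.

How much energy does it take to reach those four structures? What follows is electronic energy at ωB97M-V/def2-TZVP on geometries from B3LYP-D3(BJ)/def2-SVP in the gas phase, with each barrier counted from the separated molecules, wherever nothing else is named. The calculation lines up the four paths, in rising order of the barrier in electronic energy above the separated molecules at ωB97M-V/def2-TZVP//B3LYP-D3(BJ)/def2-SVP in the gas phase: the exo methyl-bearing carbon at oxygen path, 16.5 kcal/mol, and the endo methyl-bearing carbon at carbon path, 17.0 kcal/mol, about the same; the endo methyl-bearing carbon at oxygen path, 19.6 kcal/mol, and the exo methyl-bearing carbon at carbon path, 19.9 kcal/mol, about the same.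

Two of those barriers need a second look. What separates the exo methyl-bearing carbon at oxygen path from the endo methyl-bearing carbon at carbon path? In the calculation, the barrier in electronic energy above the separated molecules at ωB97M-V/def2-TZVP//B3LYP-D3(BJ)/def2-SVP in the gas phase of the endo methyl-bearing carbon at carbon path and that of the exo methyl-bearing carbon at oxygen path lie 0.5 kcal/mol apart, which counts as about the same. The exo methyl-bearing carbon at oxygen path and the endo methyl-bearing carbon at carbon path lie too close to name a winner.

And what of the gaps to the remaining two paths? Computed side by side, the barrier in electronic energy above the separated molecules at ωB97M-V/def2-TZVP//B3LYP-D3(BJ)/def2-SVP in the gas phase of the endo methyl-bearing carbon at oxygen path lies 3.1 kcal/mol above that of the exo methyl-bearing carbon at oxygen path. Also, the barrier in electronic energy above the separated molecules at ωB97M-V/def2-TZVP//B3LYP-D3(BJ)/def2-SVP in the gas phase of the exo methyl-bearing carbon at carbon path lies 3.4 kcal/mol above that of the exo methyl-bearing carbon at oxygen path.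

What, then, can be said of the transition states themselves? Where on the way from the separated molecules to the ring does each one stand? The transition state is early in all four paths.

Does either new bond stand ahead of its partner? On this, C5-C9 and O1-C4 are about equally far along at the transition state of the endo methyl-bearing carbon at oxygen path. Likewise, at the transition state of the exo methyl-bearing carbon at carbon path, C5-C4 and O1-C9 are about equally far along.

What of the atom that starts out with the formal negative charge? The saddle points have O1 with a charge of -0.46 e at the transition state of the exo methyl-bearing carbon at oxygen path and O1 with a charge of -0.45 e at the transition state of the endo methyl-bearing carbon at carbon path. The other two show O1 with a charge of -0.45 e at the transition state of the endo methyl-bearing carbon at oxygen path and O1 with a charge of -0.45 e at the transition state of the exo methyl-bearing carbon at carbon path.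

Now the products. What does each reaction energy come to? The calculation sets the four rings in a row, in rising order of the reaction energy in electronic energy between the separate, relaxed molecules of the two sides at ωB97M-V/def2-TZVP//B3LYP-D3(BJ)/def2-SVP in the gas phase: the endo methyl-bearing carbon at carbon path, -34.1 kcal/mol, and the exo methyl-bearing carbon at oxygen path, -34.1 kcal/mol, about the same; the endo methyl-bearing carbon at oxygen path, -31.4 kcal/mol, and the exo methyl-bearing carbon at carbon path, -31.4 kcal/mol, about the same.

Does the reaction energy go along with the barrier here?

Among the four paths, in every pair that differs in both, the lower barrier in electronic energy above the separated molecules at ωB97M-V/def2-TZVP//B3LYP-D3(BJ)/def2-SVP in the gas phase goes with the lower reaction energy between the separate, relaxed molecules of the two sides.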